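Which bonds are made and broken in `C[N+:5](C)([O-:8])[CH2:1][C:7]#[C:9]C1CC1>>C[N:5](C)[O:8][C:9](C1CC1)=[C:7]=[CH2:1]`, and what stands at the reacting atoms on each side?

The step drawn here, read from left to right, is a [2,3] shift of propargylamine N-oxides to O-allenyl hydroxylamines.

C9-O8 forms and C1-N5 breaks. On the left stands an amine oxide: N5 carries a formal positive charge and bears two methyl groups, the methylene carbon C1 and O8, which carries a formal negative charge. C1 is joined to C7, and C7 is joined to C9 by a triple bond; C9 bears the cyclopropyl group. On the right stands a neutral allene with a hydroxylamine oxygen on one of its end carbons. O8 is bonded to both N5 and C9, and N5 is a neutral nitrogen whose three partners are the two methyl groups and O8. C7-C1 rises to a double bond, and C9-C7, drawn triple on the left, is drawn double on the right. C7 is the middle carbon of the allene, with two double bonds and no further substituent. C1 ends the chain as a methylene group with two hydrogens, and C9 holds O8 and the cyclopropyl group. C1 and O8 are both neighbours of N5 on the left; on the right, C7 and C9 stand between them.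

Both levels are run on one set of geometries, from B3LYP-D3(BJ)/def2-SVP; each reaction energy is taken between the reactant and the product, each at its lowest located minimum; electronic energies in the gas phase are used throughout. This step's reaction energy is -19.3 kcal/mol at B3LYP/def2-SVP and -18.4 kcal/mol at B3LYP-D3(BJ)/def2-SVP; that is a shift of +0.9 kcal/mol. Over 36 counted steps of this class, shifts run from +0.5 kcal/mol to +3.1 kcal/mol in eight cases of ten, with a median of +2.6 kcal/mol; this step is not among those counted; it lies inside that span. As to a further step of the class, its reaction energy at B3LYP/def2-SVP plus 2.6 kcal/mol stands for the one at B3LYP-D3(BJ)/def2-SVP, usually to within 2.1 kcal/mol, that span's farthest reach from its median; the margin tells how well the one level can stand in for the other in this class, not how accurate either is; the margin, 2.1 kcal/mol, is more than half of the median's 2.6 kcal/mol: the rule tells which way the reaction energy shifts rather than by how much. Worked on this step, -19.3 kcal/mol plus 2.6 kcal/mol makes -16.7 kcal/mol, where B3LYP-D3(BJ)/def2-SVP gives -18.4 kcal/mol; the difference, 1.7 kcal/mol, is inside the margin; taken over unchanged, the value at B3LYP/def2-SVP would lie 0.9 kcal/mol from the one at B3LYP-D3(BJ)/def2-SVP: closer than the rule's estimate.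

How often such an estimate holds was counted on some computed cases of the class; for further cases it may hold less often.

This step's reaction energy is better taken from ωB97M-V/def2-TZVP, which on the same geometries gives -12.8 kcal/mol.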